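The step drawn as `[H]/[N:9]=[C:1](N)\[C:7](C)=[C:8](\C)N>>C[C:7]1=[C:1](N)[NH:9][C:8]1(C)N` places amino groups on C1 and C8, methyl groups on C7 and C8, and one hydrogen on N9. The steps of its class are taken from two public data sets and computed anew: those in which the same pattern of bonds between the same elements forms, breaks and changes in order.

The reactant is an open chain of four reacting atoms in the order N9, C1, C7, C8, with a double bond between N9 and C1, a single bond between C1 and C7, and a double bond between C7 and C8. C1 stands between two nitrogens, N9 and the nitrogen of its amino group, and it carries no carbon substituent beyond C7. C7 is the inner atom with a methyl group, and it bears no hydrogen. C8 carries two groups, one methyl and one amino, and it also bears no hydrogen. The ends of the chain are N9 and C8, so a bond between them closes a ring. One molecule goes in and one comes out, the two are isomers, and no atom leaves. N9 keeps its hydrogen, and neither amino group nor methyl group appears among the bonds that change.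

C8-N9 forms, and it is the one new bond of the step. C7-C8 drops to a single bond, C1-C7 rises to a double bond, and C1-N9 drops to a single bond. No bond breaks outright. At the saddle point the reacting atoms form a ring of four atoms. The product `C[C:7]1=[C:1](N)[NH:9][C:8]1(C)N` holds a new four-membered ring, with C8 as a saturated ring carbon bearing its methyl and amino groups, and with a ring double bond that carries the amino group at C1.

Gas phase, electronic energies, barriers from the minimum at the reactant end of the path; the geometries come from B3LYP-D3(BJ)/def2-SVP. At B3LYP/def2-SVP this step's barrier is 50.9 kcal/mol, at B3LYP-D3(BJ)/def2-SVP 50.8 kcal/mol: a move by -0.1 kcal/mol. Eight of ten of the 261 steps of its class computed alike show a move between -0.7 kcal/mol and +0.4 kcal/mol, with a median of -0.1 kcal/mol: this step lies inside that span. The class's median move, -0.1 kcal/mol, is small: what counts on a next step of this class computed alike is the allowance: the barrier at B3LYP/def2-SVP with the median added came within 0.6 kcal/mol of the barrier at B3LYP-D3(BJ)/def2-SVP in eight of ten or more of these steps. For this step the sum is 50.8 kcal/mol and the barrier at B3LYP-D3(BJ)/def2-SVP 50.8 kcal/mol: 0.0 kcal/mol apart, within the allowance; without the median added the miss is 0.1 kcal/mol; this step is itself among the 261 steps counted.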